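The forecaster thought of polarity at the sight of `COC/[CH:5]=[CH:9]/[CH:8]=[CH2:2].FC[CH:6]=[O:7]>>COC[C@H:5]1[CH:9]=[CH:8][CH2:2][O:7][C@@H:6]1CF`. As drawn, from left to right, this step is a hetero-Diels-Alder reaction of a diene with a heterodienophile. Partner A is `[CH2:2]=[CH:8]/[CH:9]=[CH:5]/COC`, which bears C2, C5, C8 and C9, and partner B is `[O:7]=[CH:6]CF`, which bears C6 and O7. C5 bears the methoxymethyl group and C2 is the methylene end of the chain. C6 bears the fluoromethyl group and carries a double bond to O7. C5-C6 and C2-O7 are the two new bonds, and the product closes a ring of six atoms that holds C5, C9, C8, C2, O7 and C6. In that ring C9-C8 rises to a double bond, while C5-C9, C8-C2 and C6-O7 each drop to a single bond.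

The forecaster reasoned that C6 should be the electrophilic end of the aldehyde. It argued that the fluoromethyl group should add to that electrophilicity by drawing electron density away. O7 was thought to be the nucleophilic end, the one with the lone pairs. The forecaster judged C5 to be the more electron-rich end of the diene because an alkyl substituent would raise electron density at the end that carries it, a premise that is probably mistaken, since such a group usually pushes electron density towards the far end, here C2. From that pairing the forecaster inferred that C5-C6 should lead and that C2-O7 should trail. It expected C5-C6 to be appreciably shorter than C2-O7 at the transition state. The methoxymethyl and fluoromethyl groups on the two joined atoms were expected to stretch C5-C6 slightly. The forecaster expected C2-O7 to remain long because carbon-oxygen bond formation at the unsubstituted end should trail. The forecaster argued that a carbonyl group should be a poor dienophile without a Lewis acid. It thought that an uncatalysed addition of an aldehyde to a diene would be demanding by nature. The fluoromethyl group and the alkyl group on the diene should each help a little, and the barrier should remain a demanding one. The forecaster concluded that the transition state would be central because one bond should be well advanced and the other barely begun.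

In the calculation the reacting atoms form a ring of six atoms at the exo transition state, a saddle point with a single imaginary frequency of 523i cm-1. The optimised structure has a C5-C6 distance of 2.12 Å at the transition state. The forecast of 2.05 Å for C5-C6 turned out 0.07 Å too short, which counts as a hit. Across the carbon-oxygen gap stands a C2-O7 distance of 2.01 Å. On that distance, the forecast of 2.45 Å for C2-O7 turned out 0.44 Å too long. The closed ring has a C5-C6 distance of 1.54 Å at the product end of the path and a C2-O7 distance of 1.41 Å.

By bond order is meant the Wiberg bond order in the IAO basis, by charge the IAO charge, at B3LYP-D3(BJ)/def2-SVP. How far have the two new bonds come at the saddle point? The structure carries a C5-C6 bond order of 0.43 at the transition state and a C2-O7 bond order of 0.37. Along the chain stand a C9-C8 bond order of 1.42, a C5-C9 bond order of 1.41 and a C8-C2 bond order of 1.46. The carbonyl bond of the aldehyde has a C6-O7 bond order of 1.45. C5-C6 stands at 44% of its change in bond order, and C2-O7 stands at 38% of its change in bond order. On average the two forming bonds stand at 41% of their change in bond order. The blind forecast that the transition state would be central holds: the transition state is central. The path runs in one stage, and along the path C5-C6 and C2-O7 change together.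

The energy of the step is the remaining question. Here the level is ωB97M-V/def2-TZVP//B3LYP-D3(BJ)/def2-SVP in the gas phase, energies are told in electronic energy and a barrier is measured from the separated molecules, save where something else is named. The frontier orbitals come first: the gap from the HOMO of partner A to the LUMO of partner B at B3LYP-D3(BJ)/def2-SVP, 4.8 eV, is smaller than the gap from the HOMO of partner B to the LUMO of partner A at B3LYP-D3(BJ)/def2-SVP, 6.7 eV. In the charges, partner A has given up 0.21 e of charge at the transition state, and partner B has taken up 0.21 e of charge at the transition state. For distortion and interaction, the 27.0 kcal/mol of electronic energy to distort partner A, the 13.6 kcal/mol of electronic energy to distort partner B and the electronic interaction energy of -22.9 kcal/mol between them add up to the barrier of 17.7 kcal/mol in electronic energy above the separated molecules at B3LYP-D3(BJ)/def2-SVP in the gas phase. The step as a whole has a reaction energy of -28.8 kcal/mol between the separate, relaxed molecules of the two sides, in electronic energy at ωB97M-V/def2-TZVP//B3LYP-D3(BJ)/def2-SVP in the gas phase. Two continuum treatments come next. Going from the gas phase to the SMD (solvation model based on density) continuum model of acetonitrile at B3LYP-D3(BJ)/def2-SVP, in electronic energy, raises the barrier, counted from the separated molecules, by 1.8 kcal/mol. Going from the gas phase to the SMD (solvation model based on density) continuum model of toluene at B3LYP-D3(BJ)/def2-SVP, in electronic energy, raises the barrier, counted from the separated molecules, by 1.3 kcal/mol. For the height of the barrier, one set of structures, the saddle point and the minima on both sides as optimised at B3LYP-D3(BJ)/def2-SVP, gives a barrier in electronic energy above the separated molecules in the gas phase of 17.7 kcal/mol at B3LYP-D3(BJ)/def2-SVP, 17.0 kcal/mol at B3LYP-D3(BJ)/6-31G(d), 23.1 kcal/mol at M06-2X/6-311+G(d,p), 19.9 kcal/mol at M06-2X/6-31G(d) and 25.0 kcal/mol at ωB97M-V/def2-TZVP. The blind forecast of 26.5 kcal/mol for the barrier in electronic energy above the separated molecules at ωB97M-V/def2-TZVP//B3LYP-D3(BJ)/def2-SVP in the gas phase turned out 1.5 kcal/mol too high, which counts as a hit.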